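`CC(C)/[CH:8]=[S+:2]/[O-:7].CCOC(=O)C[C:4]#[CH:6]>>CCOC(=O)C[C:4]1=[CH:6][O:7][S:2][C@H:8]1C(C)C`

`CC(C)/[CH:8]=[S+:2]/[O-:7].COC(=O)CC[C:4]#[CH:6]>>COC(=O)CC[C:4]1=[CH:6][O:7][S:2][C@@H:8]1C(C)C`

As drawn, from left to right, either reaction is a 1,3-dipolar cycloaddition of a sulfine (a thiocarbonyl oxide) to an alkyne.

Same in the ethoxycarbonyl member and the (methoxycarbonyl)methyl member: the sulfine partner and the reacting end of the alkyne. The sulfine is a three-atom chain, C8 double-bonded to S2 and S2 bonded to O7, with a formal plus on S2 and a formal minus on O7; C8 carries one hydrogen and an isopropyl group. Each alkyne is terminal: C6 holds the hydrogen, C4 holds a methylene carbon. Two bonds form, C8-C4 and O7-C6, and nothing breaks as drawn. C8-S2 drops to a single bond, C4-C6 goes from triple to double, and the product is drawn with no formal charges. The change sits on that methylene carbon. The ethoxycarbonyl member has the ethoxycarbonyl group there; the (methoxycarbonyl)methyl member has the (methoxycarbonyl)methyl group, a second methylene ending in a methyl ester. So the changed group stands on neither C4 nor C6: it hangs off the carbon bonded to C4, outside the reacting atoms. Each product is a five-membered ring running C4, C6, O7, S2, C8, with the isopropyl group on C8, now a stereocentre, and the ester side chain on C4.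

Every barrier below is an electronic energy in the gas phase; the geometries come from B3LYP-D3(BJ)/def2-SVP for both levels; a gap is called only where it is larger than 1.0 kcal/mol; the zero of both barriers is the separated molecules.

At M06-2X/def2-TZVP the barrier is 20.9 kcal/mol for the ethoxycarbonyl member and 23.6 kcal/mol for the (methoxycarbonyl)methyl member, a gap of 2.7 kcal/mol with the ethoxycarbonyl member as the lower.

At ωB97M-V/def2-TZVP, the ethoxycarbonyl member has a barrier of 20.6 kcal/mol and the (methoxycarbonyl)methyl member one of 23.0 kcal/mol; the gap is 2.4 kcal/mol, and the lower barrier is the ethoxycarbonyl member's.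

Set against M06-2X/def2-TZVP, ωB97M-V/def2-TZVP moves the ethoxycarbonyl member's barrier by -0.3 kcal/mol and the (methoxycarbonyl)methyl member's by -0.6 kcal/mol; the gap between the two, counted as the (methoxycarbonyl)methyl member's barrier less the ethoxycarbonyl member's, changes from +2.7 kcal/mol to +2.4 kcal/mol, by 0.3 kcal/mol.

Over 566 counted pairs, made of 461 reactions of this class, a single barrier moves by a median of 0.6 kcal/mol, the gap of a pair by a median of 0.2 kcal/mol, signs left aside; eight of ten gaps stay within 0.5 kcal/mol; where the gap is called at M06-2X/def2-TZVP, in 259 pairs, the order holds at ωB97M-V/def2-TZVP in 251, turns in none and is too close to call in 8; this pair is one of those counted.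

If a further pair of this class is in question, carry the gap over from M06-2X/def2-TZVP to ωB97M-V/def2-TZVP unchanged and allow 0.5 kcal/mol, which covers eight cases of ten; a single barrier is another matter: its median move, 0.6 kcal/mol, is at least twice the gap's, 0.2 kcal/mol; what is counted is what the change of level does to a pair's gap, not the error of either level.

Here the gap moves by 0.3 kcal/mol, which is within the allowance of 0.5 kcal/mol; and the order stands: the lower barrier is the ethoxycarbonyl member's at M06-2X/def2-TZVP and at ωB97M-V/def2-TZVP.

How often such an estimate holds was counted on some computed cases of the class; for further cases it may hold less often.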